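`Br[C:7]#[N+:2][O-:3].FC(F)(F)Oc1ccc([C:4]#[N:1])cc1`

The ring of reacting atoms at the saddle point has five members, C7, N2, O3, C4 and N1, and you find all five in the reaction as drawn: `Br[C:7]#[N+:2][O-:3].FC(F)(F)Oc1ccc([C:4]#[N:1])cc1>>FC(F)(F)Oc1ccc(-[c:4]2[o:3][n:2][c:7](Br)[n:1]2)cc1`. As drawn, from left to right, this step is a 1,3-dipolar cycloaddition of a nitrile oxide to a nitrile.

Where do these five atoms come from? Three of them belong to `[O-:3][N+:2]#[C:7]Br`. Read it from the left: a bromine atom on C7, a triple bond from C7 to N2, and O3 on N2, with a formal plus charge on N2 and a formal minus charge on O3. The other two belong to `[N:1]#[C:4]c1ccc(OC(F)(F)F)cc1`, a benzene ring with the cyano group C4-N1 on one ring carbon and a trifluoromethoxy group on the carbon opposite it.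

What sits at the reacting atoms? C7 carries the bromine and C4 carries the benzene ring. N2, O3 and N1 carry no further group.

Which bonds must form? Two, and each of them joins one molecule to the other. C7-N1 forms between the carbon of the nitrile oxide and the nitrogen of the cyano group. O3-C4 forms between the oxygen of the nitrile oxide and the carbon of the cyano group.

And the bonds you already have? C7-N2 drops to a double bond, and N1-C4 drops to a double bond. N2-O3 is drawn as a single bond on both sides of the arrow. On the right of the arrow, N2 and O3 carry no formal charge.

What is new in `FC(F)(F)Oc1ccc(-[c:4]2[n:1][c:7](Br)[n:2][o:3]2)cc1`? A five-membered ring of two carbons, two nitrogens and one oxygen, with bromine on C7 and the benzene ring on C4. The trifluoromethoxy group stands as drawn on the left.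

Both barriers count from the separated molecules, at B3LYP-D3(BJ)/def2-SVP, with geometries and harmonic frequencies of that level, as ideal gases at 298.15 K and 1 atm each; in this class two molecules meet at the saddle point. The Gibbs free energy of activation is the electronic barrier plus the changes in zero-point energy and thermal enthalpy, plus the entropy term, which is minus the temperature times the change in entropy. This reaction's barrier: 8.5 kcal/mol in electronic energy, 21.4 kcal/mol in free energy; the correction is +12.9 kcal/mol. The entropy term alone comes to +13.1 kcal/mol: at the saddle point two molecules move as one unit, and free motion has turned into vibration. Over 56 counted reactions of the class: a median of +12.7 kcal/mol, +11.7 kcal/mol to +13.6 kcal/mol for four in five; here it lies inside that range. Adding 12.7 kcal/mol to the electronic barrier of each of these reactions gave the one in free energy to within 1.0 kcal/mol in at least four cases in five: the margin to keep. 8.5 kcal/mol plus 12.7 kcal/mol makes 21.2 kcal/mol; computed: 21.4 kcal/mol; the gap, 0.2 kcal/mol, lies inside the margin.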